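You asked how the chair and boat paths of `C=CCSC(=C)COC(C)=O` compare: what do they share, and how far apart do they lie?

Let us begin with the drawing and take it atom by atom: `CC(=O)OC[C:6]([S:7][CH2:5][CH:8]=[CH2:4])=[CH2:9]>>CC(=O)OC[C:6](=[S:7])[CH2:9][CH2:4][CH:8]=[CH2:5]`. C6 carries a methylene group that bears the acetate ester, and C6 is also joined to S7 and, by a double bond, to the methylene end C9. S7 links C6 to C5, the methylene of an allyl group. C5 is joined to C8, which carries one hydrogen, and C8 is double-bonded to the methylene end C4. C9, C5 and C4 carry hydrogens besides their chain neighbours and nothing else, and the ester group stands off the six-atom chain S7, C6, C9, C4, C8, C5.

Now read what must change. C9-C4 forms and S7-C5 breaks in the same step. C6-S7 rises to a double bond, C5-C8 rises to a double bond, C9-C6 drops to a single bond and C8-C4 drops to a single bond. The product is the thioketone `C=CCCC(=S)COC(C)=O`.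

Both paths make and break exactly these bonds, from the same reactant to the same product. Where they part is the name of the transition state: the reacting atoms form a ring of six atoms, lying roughly as in the chair form of cyclohexane on one path and as in its boat form on the other.

Here is what a forecaster reasoned from the structures alone. The forecaster reasoned that the ester group would sit clear of the ring and could not tell the two shapes apart. The forecaster reasoned that the unsubstituted allyl part would give neither shape a bias. It reasoned that the chair would keep the two allylic fragments staggered. It reasoned that the boat would force eclipsing and repulsion between C6 and C8. The forecaster thought that the long carbon-sulfur bonds would make the ring roomier and would shrink the penalty for the boat somewhat. The forecaster expected that the chair would have the lower barrier, and it reasoned that the gap would be clear.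

The setting, unless another is named: electronic energy, ωB97M-V/def2-TZVP//B3LYP-D3(BJ)/def2-SVP, the gas phase, with a barrier measured from the reactant at its lowest located minimum. Concerning the two barriers, the blind forecast that the chair path would have the lower barrier holds: the barrier in electronic energy above the reactant at its lowest located minimum at ωB97M-V/def2-TZVP//B3LYP-D3(BJ)/def2-SVP in the gas phase on the boat path, 30.3 kcal/mol, is higher than that on the chair path, 25.5 kcal/mol. The blind forecast of 4.0 kcal/mol for the gap by which the chair path would lie below the other, both barriers taken in electronic energy above the reactant at its lowest located minimum at ωB97M-V/def2-TZVP//B3LYP-D3(BJ)/def2-SVP in the gas phase, came out 0.8 kcal/mol too small, which counts as a hit.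

By bond order is meant the Wiberg bond order in the IAO basis, at B3LYP-D3(BJ)/def2-SVP. Follow the boat path to its transition state, which has 2.22 Å for C9-C4 and 2.47 Å for S7-C5 at the boat transition state. There, C9-C4 has made 38% of its change in bond order, and S7-C5 has made 60% of its change in bond order. S7-C5 is further along than C9-C4 at the boat transition state. Next comes the chair path, with 2.15 Å for C9-C4 and 2.38 Å for S7-C5 at the chair transition state. At that point, C9-C4 has made 42% of its change in bond order, and S7-C5 has made 53% of its change in bond order. The transition state is central in both paths.

Setting the two paths against each other, the chair path is favoured over the boat path, of the paths computed, and the barrier in electronic energy above the reactant at its lowest located minimum at ωB97M-V/def2-TZVP//B3LYP-D3(BJ)/def2-SVP in the gas phase of the boat path lies 4.8 kcal/mol above that of the chair path.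

What sets the two saddle points apart? Start with the forming bond: C9-C4 at the boat transition state, 2.22 Å, is longer than that bond at the chair transition state, 2.15 Å. The breaking bond comes next: S7-C5 at the boat transition state, 2.47 Å, is longer than that bond at the chair transition state, 2.38 Å.

Does the length of the breaking bond go along with the barrier here?

In this pair the lower barrier in electronic energy above the reactant at its lowest located minimum at ωB97M-V/def2-TZVP//B3LYP-D3(BJ)/def2-SVP in the gas phase goes with the shorter S7-C5 distance at the transition state.

Now the shares of change in bond order: the share of its change in bond order that C9-C4 has made at the chair transition state, 42%, and that at the boat transition state, 38%, are about the same. The share of its change in bond order that S7-C5 has made at the chair transition state, 53%, is smaller than that at the boat transition state, 60%.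

Turning to the two ends of the reaction, the reaction energy in electronic energy between the reactant and the product, each at its lowest located minimum at ωB97M-V/def2-TZVP//B3LYP-D3(BJ)/def2-SVP in the gas phase on the chair path, -2.7 kcal/mol, and that on the boat path, -2.3 kcal/mol, are about the same. As a second reading of the two barriers, the barrier in electronic energy above the reactant at its lowest located minimum at B3LYP-D3(BJ)/def2-SVP in the gas phase on the boat path, 22.7 kcal/mol, is higher than that on the chair path, 18.8 kcal/mol.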